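What has to change in `N/[N:5]=[CH:9]\[C:1](O)=[CH:2]\N` to reach `N[N:5]1[CH:9]=[C:1](O)[C@@H:2]1N`? One bond is new: C2-N5 forms, and with it a ring closes. Around it the drawn bonds shift. C1-C2 drops to a single bond, C1-C9 rises to a double bond, and C9-N5 drops to a single bond. Nothing breaks. C1 carries the hydroxyl group throughout, C2 an amino group, and N5 its own amino group. At the saddle point the reacting atoms C1, C2, N5 and C9 form a ring of four atoms.

Before any number is quoted, a sceptic wants the conventions settled. From where is the barrier counted, in what kind of energy, and on whose geometries? Here barriers are counted from the minimum at the reactant end of the path; unless something else is named they are given in electronic energy, in the gas phase, at B3LYP-D3(BJ)/def2-SVP. The saddle point and the minima on both sides were optimised at that level; each further level named below is a single point on those structures.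

Two things are then open. What does the dispersion term contribute to this barrier? And what does a change of level do to it, with the structures kept as they are?

On the dispersion term the answer is direct: at B3LYP-D3(BJ)/def2-SVP, in electronic energy, the D3(BJ) dispersion term moves the barrier, counted from the minimum at the reactant end of the path, by 0.8 kcal/mol, which counts as about the same.

Next comes the second change of level, and here the computed result is that in electronic energy in the gas phase, the change from B3LYP-D3(BJ)/def2-SVP to M06-2X/def2-TZVP//B3LYP-D3(BJ)/def2-SVP raises the barrier, counted from the minimum at the reactant end of the path, by 2.3 kcal/mol.

Only now are the barriers themselves worth reading, each tied to its level. How high is the climb to the closing of the ring at each of the three? In the calculation, with the saddle point and the minima on both sides kept as optimised at B3LYP-D3(BJ)/def2-SVP, the barrier in electronic energy above the minimum at the reactant end of the path in the gas phase comes to 54.7 kcal/mol at B3LYP-D3(BJ)/def2-SVP, 55.5 kcal/mol at B3LYP/def2-SVP and 57.0 kcal/mol at M06-2X/def2-TZVP.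

One question remains: where does the product end of the path stand against the reactant end? At the geometry's own level the calculation finds a reaction energy in electronic energy between the minima at the two ends of the path at B3LYP-D3(BJ)/def2-SVP in the gas phase that comes to 29.7 kcal/mol. Leaving out the dispersion term yields a reaction energy in electronic energy between the minima at the two ends of the path at B3LYP/def2-SVP//B3LYP-D3(BJ)/def2-SVP in the gas phase that comes to 29.8 kcal/mol. The third level has a reaction energy in electronic energy between the minima at the two ends of the path at M06-2X/def2-TZVP//B3LYP-D3(BJ)/def2-SVP in the gas phase that comes to 25.9 kcal/mol.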